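`FC(F)(F)c1cccc(C[S@H+:8][SiH2-:5])c1`

The bonds to make and break here are Si5-H8 and S8-H8, and we write the whole step on the board: `FC(F)(F)c1cccc(C[S@H+:8][SiH2-:5])c1>>FC(F)(F)c1cccc(C[S:8][SiH3:5])c1`. Reading it from left to right, Si5-H8 forms and S8-H8 breaks in the same step, so H8 travels from S8 to Si5. The step drawn here, read from left to right, is a shift of a hydrogen from sulfur to silicon in the Lewis adduct of a silylene with a single thiol molecule, the second half of the insertion into the S-H bond, computed in the gas phase. On the left of our drawing, S8 carries a formal plus charge and Si5 a formal minus charge; on the right, both formal charges are gone. The methylene carbon, the ring and its trifluoromethyl group look the same on both sides.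

So let us put down what is open. How high is the saddle point between these two structures? From where do we count it? And how far does the number move when we change the level of theory, or the surroundings?

We begin by fixing the convention: unless the sentence names something else, read every energy as electronic energy at ωB97M-V/def2-TZVP on geometries from B3LYP-D3(BJ)/def2-SVP in the gas phase and every barrier as measured from the reactant at its lowest located minimum. For this shift of H8, the calculation has a 19.3 kcal/mol barrier above the reactant at its lowest located minimum, in electronic energy at ωB97M-V/def2-TZVP//B3LYP-D3(BJ)/def2-SVP in the gas phase.

Now the starting point of the count. The path has a minimum at its own reactant end, and that is a starting point in its own right. Counted from there, we have an 18.0 kcal/mol barrier above the minimum at the reactant end of the path, in electronic energy at ωB97M-V/def2-TZVP//B3LYP-D3(BJ)/def2-SVP in the gas phase.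

Next comes the level of theory, and we keep the geometries in place while we change it. One set of structures, the saddle point and the minima on both sides as optimised at B3LYP-D3(BJ)/def2-SVP, gives a barrier in electronic energy above the reactant at its lowest located minimum in the gas phase of 15.1 kcal/mol at B3LYP-D3(BJ)/def2-SVP, 18.2 kcal/mol at B3LYP/6-31G(d), 18.2 kcal/mol at M06-2X/def2-TZVP, 16.9 kcal/mol at ωB97X-D/6-311+G(d,p) and 19.3 kcal/mol at ωB97M-V/def2-TZVP. We can also take each level against the one that made the geometries. For the first of them, going from B3LYP-D3(BJ)/def2-SVP to B3LYP/6-31G(d)//B3LYP-D3(BJ)/def2-SVP, in electronic energy in the gas phase, raises the barrier, counted from the reactant at its lowest located minimum, by 3.1 kcal/mol. Our next comparison is this one: going from B3LYP-D3(BJ)/def2-SVP to M06-2X/def2-TZVP//B3LYP-D3(BJ)/def2-SVP, in electronic energy in the gas phase, raises the barrier, counted from the reactant at its lowest located minimum, by 3.1 kcal/mol. For the third, going from B3LYP-D3(BJ)/def2-SVP to ωB97X-D/6-311+G(d,p)//B3LYP-D3(BJ)/def2-SVP, in electronic energy in the gas phase, raises the barrier, counted from the reactant at its lowest located minimum, by 1.8 kcal/mol.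

Last on the board are the continuum models, two for each of two solvents. Taking one solvent, going from the gas phase to a conductor-like polarizable continuum model of toluene at B3LYP-D3(BJ)/def2-SVP, in electronic energy, raises the barrier, counted from the reactant at its lowest located minimum, by 2.4 kcal/mol. With the second model, going from the gas phase to the SMD (solvation model based on density) continuum model of toluene at B3LYP-D3(BJ)/def2-SVP, in electronic energy, raises the barrier, counted from the reactant at its lowest located minimum, by 1.9 kcal/mol. Turning to the other solvent, going from the gas phase to a conductor-like polarizable continuum model of acetonitrile at B3LYP-D3(BJ)/def2-SVP, in electronic energy, raises the barrier, counted from the reactant at its lowest located minimum, by 4.3 kcal/mol. Its second model completes the set: going from the gas phase to the SMD (solvation model based on density) continuum model of acetonitrile at B3LYP-D3(BJ)/def2-SVP, in electronic energy, raises the barrier, counted from the reactant at its lowest located minimum, by 3.9 kcal/mol.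

That leaves the place where the step ends, with the former H8 on Si5 and both formal charges gone. The step has a reaction energy that comes to -45.5 kcal/mol between the minima at the two ends of the path, in electronic energy at B3LYP-D3(BJ)/def2-SVP in the gas phase. It also has a reaction energy that comes to -46.9 kcal/mol between the minima at the two ends of the path, in electronic energy at ωB97M-V/def2-TZVP//B3LYP-D3(BJ)/def2-SVP in the gas phase.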